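What could the forecaster see? I start there. It had the two drawn molecules, the list of bonds that change, the method and the question. It had no energy, no length, no bond order. I will keep that line sharp.

I name the players before anything else: partner A is `COC(=O)[CH:1]=[N+:8]=[N-:4]`, which bears C1, N4 and N8, and partner B is `[CH2:6]=[CH:2]COC`, which bears C2 and C6. In partner A the carbon C1 bears the methyl ester group and is joined to N8, and N8 is joined to the terminal nitrogen N4. In partner B the carbon C2 bears the methoxymethyl group, and C6 is the methylene end. In the product, `COC[C@@H:2]1[CH2:6][C@H:1](C(=O)OC)[N:8]=[N:4]1`, these atoms sit in one ring of five. C1-C6 forms. N4-C2 forms. The drawing tells me that, and nothing on heights or distances.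

Now the forecaster's reasoning, kept short. The forecaster pictured both new bonds forming in one transition state. The forecaster thought the ester group on C1 would make partner A a readier partner for the alkene, which is probably mistaken, since an ester stabilises a diazo compound and usually slows its addition to a plain alkene. It reasoned that the methoxymethyl group should do next to nothing for the alkene, since it acts only through a saturated carbon. The forecaster concluded that the barrier should therefore lie somewhat below that of a plain diazo compound with a plain alkene. As to the lengths, the forecaster judged C1 the more nucleophilic end of partner A and C6 the more open carbon of partner B. It expected C1-C6 to be the shorter of the two contacts at the saddle point, and it expected N4-C2 to trail at a longer distance. The forecaster assumed that both contacts would still be long beside finished bonds. It also reasoned that the step should release a good deal of energy, since two pi bonds would become two sigma bonds. From these two points it expected an early transition state.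

That is all the forecaster committed to. I turn to the calculation and begin with geometry. The reacting atoms close a ring of five atoms at the saddle point, with the ester carbonyl group in the s-trans arrangement relative to the C1-N8 bond. In the optimised saddle point I find a C1-C6 distance of 2.20 Å at the transition state. On this contact, the forecast of 2.25 Å for C1-C6 was 0.05 Å too long, which counts as a hit. The same bond ends with a C1-C6 distance of 1.54 Å at the product end of the path. Next I look at the nitrogen end, where the saddle point has an N4-C2 distance of 2.21 Å at the transition state. The forecast of 2.45 Å for N4-C2 was 0.24 Å too long. The finished ring shows an N4-C2 distance of 1.48 Å at the product end of the path.

Now I need an energy, and a convention comes with it: the level is PBE0-D3(BJ)/def2-TZVP//B3LYP-D3(BJ)/def2-SVP in the gas phase and the energies are given in electronic energy, unless something else is named; a barrier is counted from the separated molecules. I want the climb taken apart before I take it whole. At the geometry level, the 23.2 kcal/mol of electronic energy to distort partner A, the 7.8 kcal/mol of electronic energy to distort partner B and the electronic interaction energy of -16.8 kcal/mol between them add up to the barrier of 14.2 kcal/mol in electronic energy above the separated molecules at B3LYP-D3(BJ)/def2-SVP in the gas phase. The refined single point on that geometry yields a 15.8 kcal/mol barrier in electronic energy above the separated molecules at PBE0-D3(BJ)/def2-TZVP//B3LYP-D3(BJ)/def2-SVP in the gas phase. Set against this number, the blind forecast of 20.0 kcal/mol for the barrier in electronic energy above the separated molecules at PBE0-D3(BJ)/def2-TZVP//B3LYP-D3(BJ)/def2-SVP in the gas phase was 4.2 kcal/mol too high. For the whole step the calculation finds a -33.5 kcal/mol reaction energy in electronic energy between the separate, relaxed molecules of the two sides at PBE0-D3(BJ)/def2-TZVP//B3LYP-D3(BJ)/def2-SVP in the gas phase.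

One question is left. Where on the path does the saddle point sit? I need bond orders for that, and a word on what they mean here: the bond orders are of Wiberg's kind, in the IAO basis and the charges are IAO charges, at B3LYP-D3(BJ)/def2-SVP. For the carbon-carbon contact, C1-C6 stands at 37% of its change in bond order at the transition state. For the nitrogen-carbon contact, N4-C2 stands at 34% of its change in bond order. Over the pair, the two forming bonds have made 35% of their change in bond order on average. Regarding the position of the saddle point, the blind forecast that the transition state would be early holds: the saddle point is early.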